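`[CH:3]#[N+:7][CH2-:1].N#CC[CH:9]=[CH2:6]>>N#CC[C@H:9]1[CH:3]=[N:7][CH2:1][CH2:6]1`

`[CH:3]#[N+:7][CH2-:1].C[Si](C)(C)O[CH:9]=[CH2:6]>>C[Si](C)(C)O[C@@H:9]1[CH:3]=[N:7][CH2:1][CH2:6]1`

As drawn, from left to right, either reaction is a 1,3-dipolar cycloaddition of a nitrile ylide to an alkene.

Same in the cyanomethyl member and the trimethylsiloxy member: the ylide is one and the same molecule, with C3 triple-bonded to N7 and N7 single-bonded to the methylene carbon C1. N7 carries a formal plus charge, C1 a formal minus. The alkene is terminal in both: C6 is its methylene end, C9 its substituted end. C3-C9 forms, C1-C6 forms, and C9-C6 drops to a single bond. No bond is drawn as breaking outright, and the ylide's carbon-nitrogen triple bond ends up as a double bond. The one change is the group on C9, an atom that gains a new bond, so the group sits directly on a reacting atom. In the cyanomethyl member it is a methylene carrying a cyano group, attached through carbon. In the trimethylsiloxy member it is an oxygen carrying a silicon with three methyl groups, attached through that oxygen. Neither group has a bond forming or breaking inside it. Each product is a neutral five-membered ring with one nitrogen and one carbon-nitrogen double bond. Going round the ring: C9, C3, N7, C1, C6, back to C9. The group stays on C9.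

No lower barrier is named where the two lie within 1.0 kcal/mol; all barriers here are electronic energies in the gas phase; for either member a barrier is the height above the separated molecules; the energies at both levels rest on the geometries optimised at B3LYP-D3(BJ)/def2-SVP.

The barriers at B3LYP-D3(BJ)/def2-SVP are 2.4 kcal/mol for the cyanomethyl member and 7.2 kcal/mol for the trimethylsiloxy member, a gap of 4.8 kcal/mol with the cyanomethyl member as the lower.

The cyanomethyl member's barrier stands at 5.0 kcal/mol and the trimethylsiloxy member's at 10.1 kcal/mol at ωB97M-V/def2-TZVP; the cyanomethyl member's is the lower by 5.1 kcal/mol.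

Between B3LYP-D3(BJ)/def2-SVP and ωB97M-V/def2-TZVP the two barriers move by +2.6 kcal/mol (the cyanomethyl member) and +2.9 kcal/mol (the trimethylsiloxy member); with its sign, as the trimethylsiloxy member's barrier less the cyanomethyl member's, the gap reads +4.8 kcal/mol and then +5.1 kcal/mol: a move of 0.3 kcal/mol.

Across 84 counted pairs of 96 reactions in this class, the sizes of the moves have these medians: 2.8 kcal/mol for a barrier, 0.2 kcal/mol for a gap; for eight of ten gaps the move is 0.5 kcal/mol or less; taken over the 57 pairs whose gap is called at B3LYP-D3(BJ)/def2-SVP: the same order at ωB97M-V/def2-TZVP in 56, the other order in none, too close to call in 1; this pair is among those counted.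

For a further pair of this class, the gap at B3LYP-D3(BJ)/def2-SVP carries over to ωB97M-V/def2-TZVP as it is, within 0.5 kcal/mol in eight cases of ten; a single barrier is another matter: its median move, 2.8 kcal/mol, is at least twice the gap's, 0.2 kcal/mol; none of these numbers says how accurate either level is.

The gap of this pair moves by 0.3 kcal/mol, which lies within the 0.5 kcal/mol that covers eight cases of ten; and the order stands: the lower barrier is the cyanomethyl member's at B3LYP-D3(BJ)/def2-SVP and at ωB97M-V/def2-TZVP.

How often such an estimate holds was counted on some computed cases of the class; for further cases it may hold less often.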